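Take this reaction, `[H]/N=[CH:5]\C.[H]/[N:1]=[C:2](\N)[NH:4][OH:10]>>[H]/N=[C:5](\C)[C:2](N)([NH2:1])[NH2+:4][O-:10]`, and list what has to be made and broken. C5-C2 forms, H5-N4 forms and N1-H10 forms. C5-H5 breaks and O10-H10 breaks, and C2-N1 drops to a single bond. Where do the two hydrogens go? H5 sits on C5 in `[H]/N=[CH:5]\C` and on N4 in the product. H10 sits on O10 in `[H]/[N:1]=[C:2](\N)[NH:4][OH:10]` and on N1 in the product. Now read the product itself, `[H]/N=[C:5](\C)[C:2](N)([NH2:1])[NH2+:4][O-:10]`: C2 carries three nitrogen atoms and C5, and the drawing puts a positive charge on N4 and a negative charge on O10.

All of these changes belong to one step. Its saddle point and the minima on both sides were optimised at B3LYP-D3(BJ)/def2-SVP, and every other level you meet here is a single point on those structures. Notice what stays fixed, then: the structures. What you are asking about is the energy evaluated on them. How high is the barrier of this step? And how far does that number differ from level to level?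

The level is B3LYP-D3(BJ)/def2-SVP in the gas phase and the energies are given in electronic energy, unless something else is named; a barrier is counted from the separated molecules. For this step the calculation arrives at a barrier in electronic energy above the separated molecules at B3LYP-D3(BJ)/def2-SVP in the gas phase that comes to 56.4 kcal/mol.

Now take a second level for this saddle point. What comes out? The calculation now finds a barrier in electronic energy above the separated molecules at M06-2X/def2-TZVP//B3LYP-D3(BJ)/def2-SVP in the gas phase that comes to 64.8 kcal/mol. And the shift? Going from B3LYP-D3(BJ)/def2-SVP to M06-2X/def2-TZVP//B3LYP-D3(BJ)/def2-SVP, in electronic energy in the gas phase, raises the barrier, counted from the separated molecules, by 8.4 kcal/mol.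

One more level remains, again on those structures. What number does it give for the saddle point? On those geometries the calculation yields a barrier in electronic energy above the separated molecules at ωB97M-V/def2-TZVP//B3LYP-D3(BJ)/def2-SVP in the gas phase that comes to 64.0 kcal/mol. And the shift this time? Going from B3LYP-D3(BJ)/def2-SVP to ωB97M-V/def2-TZVP//B3LYP-D3(BJ)/def2-SVP, in electronic energy in the gas phase, raises the barrier, counted from the separated molecules, by 7.7 kcal/mol.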